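In the reactant `C[C:5](C)(/[CH:4]=[CH:7]/[N+](=O)[O-])[O:1][C:6](C(F)(F)F)=[NH:3]`, C5 carries two methyl groups and is bonded to O1 and to C4. C4 is joined by a double bond to C7, and C7 bears the nitro group. On the other side of O1 stands C6, which holds a trifluoromethyl group and a double bond to N3, and N3 carries one hydrogen. The reaction as drawn is `C[C:5](C)(/[CH:4]=[CH:7]/[N+](=O)[O-])[O:1][C:6](C(F)(F)F)=[NH:3]>>C[C:5](C)=[CH:4][C@H:7]([N+](=O)[O-])[NH:3][C:6](C(F)(F)F)=[O:1]`. N3-C7 forms and O1-C5 breaks. C6-O1 rises to a double bond, and so does C5-C4, while N3-C6 and C4-C7 each drop to a single bond. In the product, C7 holds the nitro group and N3, and C5 keeps its two methyl groups. As drawn, from left to right, this step is a [3,3]-sigmatropic rearrangement of an allylic imidate to an amide (the Overman type).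

The saddle point and the minima on both sides were optimised at B3LYP-D3(BJ)/def2-SVP, and at the saddle point the reacting atoms form a ring of six atoms in a chair shape. Every other level here is a single point on those structures. How high is the barrier at the level of the optimisation? What does each other level give, and how far does its barrier lie from that reference? The setting, unless another is named: electronic energy, B3LYP-D3(BJ)/def2-SVP, the gas phase, with a barrier measured from the reactant at its lowest located minimum.

The calculation gives a barrier of 29.2 kcal/mol above the reactant at its lowest located minimum, in electronic energy at B3LYP-D3(BJ)/def2-SVP in the gas phase. For the whole step, the same level yields a -21.8 kcal/mol reaction energy between the reactant and the product, each at its lowest located minimum, in electronic energy at B3LYP-D3(BJ)/def2-SVP in the gas phase.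

What does a change of basis set give? The single point at B3LYP-D3(BJ)/6-31G(d) yields a barrier of 28.9 kcal/mol above the reactant at its lowest located minimum, in electronic energy at B3LYP-D3(BJ)/6-31G(d)//B3LYP-D3(BJ)/def2-SVP in the gas phase. The step itself comes out with a -19.4 kcal/mol reaction energy between the reactant and the product, each at its lowest located minimum, in electronic energy at B3LYP-D3(BJ)/6-31G(d)//B3LYP-D3(BJ)/def2-SVP in the gas phase. With B3LYP-D3(BJ)/def2-SVP as the reference, B3LYP-D3(BJ)/6-31G(d)//B3LYP-D3(BJ)/def2-SVP moves the barrier, counted from the reactant at its lowest located minimum, by no more than 0.3 kcal/mol, in electronic energy in the gas phase: the two values count as about the same.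

Next comes B3LYP-D3(BJ)/def2-TZVP, with a barrier of 29.2 kcal/mol above the reactant at its lowest located minimum, in electronic energy at B3LYP-D3(BJ)/def2-TZVP//B3LYP-D3(BJ)/def2-SVP in the gas phase. Its value for the step is a -19.7 kcal/mol reaction energy between the reactant and the product, each at its lowest located minimum, in electronic energy at B3LYP-D3(BJ)/def2-TZVP//B3LYP-D3(BJ)/def2-SVP in the gas phase. In terms of the shift, from B3LYP-D3(BJ)/def2-SVP to B3LYP-D3(BJ)/def2-TZVP//B3LYP-D3(BJ)/def2-SVP the barrier, counted from the reactant at its lowest located minimum, moves by 0.0 kcal/mol: the two values count as about the same; both barriers are in electronic energy in the gas phase.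

What of other functionals? Single points at PBE0-D3(BJ)/def2-SVP supply a barrier of 33.0 kcal/mol above the reactant at its lowest located minimum, in electronic energy at PBE0-D3(BJ)/def2-SVP//B3LYP-D3(BJ)/def2-SVP in the gas phase. The step there has a -23.1 kcal/mol reaction energy between the reactant and the product, each at its lowest located minimum, in electronic energy at PBE0-D3(BJ)/def2-SVP//B3LYP-D3(BJ)/def2-SVP in the gas phase. With B3LYP-D3(BJ)/def2-SVP as the reference, PBE0-D3(BJ)/def2-SVP//B3LYP-D3(BJ)/def2-SVP gives a barrier, counted from the reactant at its lowest located minimum, that is 3.8 kcal/mol higher, in electronic energy in the gas phase.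

The last level, M06-2X/6-31G(d), gives a barrier of 38.6 kcal/mol above the reactant at its lowest located minimum, in electronic energy at M06-2X/6-31G(d)//B3LYP-D3(BJ)/def2-SVP in the gas phase. For the step it has a -17.4 kcal/mol reaction energy between the reactant and the product, each at its lowest located minimum, in electronic energy at M06-2X/6-31G(d)//B3LYP-D3(BJ)/def2-SVP in the gas phase. With B3LYP-D3(BJ)/def2-SVP as the reference, M06-2X/6-31G(d)//B3LYP-D3(BJ)/def2-SVP gives a barrier, counted from the reactant at its lowest located minimum, that is 9.4 kcal/mol higher, in electronic energy in the gas phase. Outside that comparison, ωB97M-V/def2-TZVP, which benchmarks usually find more accurate, gives this step a barrier of 36.2 kcal/mol on the same geometries. ωB97M-V/def2-TZVP also gives this step a reaction energy of -18.3 kcal/mol, though there it is not clearly the better level.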